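The reactant `[CH2:5]=[CH:3]/[CH:8]=[CH:9]\[C:4](=[O:1])c1cccc(Cl)c1` is a ketone whose carbonyl carbon C4 carries two groups: a phenyl ring with chlorine in the meta position, and a chain of four carbons, C9, C8, C3 and C5. The chain holds two double bonds as drawn, one between C9 and C8 with the cis arrangement and one between C3 and the terminal methylene C5. The carbonyl oxygen O1 and the methylene C5 are therefore the two ends of a row of six atoms, O1, C4, C9, C8, C3 and C5. In the product `Clc1cccc([C:4]2=[CH:9][CH:8]=[CH:3][CH2:5][O:1]2)c1` these six atoms make a ring. One new bond is drawn: C5-O1 forms. The other changes are shifts within the row. C4-O1 drops to a single bond, C9-C4 rises to a double bond, C8-C9 drops to a single bond, C3-C8 rises to a double bond, and C5-C3 drops to a single bond. The chlorophenyl group remains on C4, which in the product is the ring carbon next to oxygen.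

From the structures alone, the forecaster reasoned that this is a ring closure in which the oxygen serves as one end of a triene-like system. It reasoned that the new bond and the shift of the double bonds should occur in a single synchronous motion, so that the path would show no plateau on the way. The forecaster thought the closure should be close to thermoneutral, with the bond shifts roughly midway at the top, and so it expected a central transition state. The aryl group was expected to stay conjugated with C4 throughout, and the forecaster judged that the chlorine would be too remote to count. For the height of the climb the forecaster assumed a value typical of closures that give up the conjugation of the carbonyl group.

Two conventions apply to the computed path. For the energies, barriers are counted from the minimum at the reactant end of the path; unless something else is named they are given in electronic energy, in the gas phase, at B3LYP-D3(BJ)/def2-SVP. For the bonding, the bond orders are of Wiberg's kind, in the IAO basis and the charges are IAO charges.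

The quantity to watch along the path is the distance between oxygen and methylene carbon, with its bond order. On the reactant side of the summit, at 26% of the stretch of the path in which the bonds change the electronic energy at B3LYP-D3(BJ)/def2-SVP in the gas phase is 15.3 kcal/mol above the minimum at the reactant end of the path, with C5-O1 at 2.13 Å (bond order 0.21). The next question is where the summit itself stands. On its position, the blind forecast that the transition state would be central does not hold: judged by how far the bond changes have come, the transition state is early. The optimised saddle point corresponds to a 16.8 kcal/mol barrier in electronic energy above the minimum at the reactant end of the path at B3LYP-D3(BJ)/def2-SVP in the gas phase. A single-point energy on the same geometry yields a 17.3 kcal/mol barrier in electronic energy above the minimum at the reactant end of the path at ωB97M-V/def2-TZVP//B3LYP-D3(BJ)/def2-SVP in the gas phase. Regarding the height, the blind forecast of 23.0 kcal/mol for the barrier in electronic energy above the minimum at the reactant end of the path at B3LYP-D3(BJ)/def2-SVP in the gas phase was 6.2 kcal/mol too high.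

What remains is the ring at the product end of the stretch, where the new carbon-oxygen contact can be compared with the earlier point. There, at 97% of the stretch of the path in which the bonds change the electronic energy at B3LYP-D3(BJ)/def2-SVP in the gas phase is 1.3 kcal/mol above the minimum at the reactant end of the path, with C5-O1 at 1.50 Å (bond order 0.88). The blind forecast that the path would run in one stage holds: the path runs in one stage.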